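Question: for the cycloaddition `C/[N+:1]([CH2-:5])=[CH:8]\C#N.C/[CH:4]=[CH:3]/C=O>>C[N:1]1[CH2:5][C@H:3](C=O)[C@@H:4](C)[C@H:8]1C#N`, follow the path from the reactant end to the product end and say where the transition state lies, what its barrier is, and in what sequence the two new carbon-carbon bonds are made.

Start with the structures as drawn. The first reactant, `C/[N+:1]([CH2-:5])=[CH:8]\C#N`, has a positively charged nitrogen N1 that carries a methyl group. N1 is bonded to two carbon ends. One end is C5, a methylene carbon drawn with the negative charge and bearing only hydrogens. The other end is C8, drawn with a double bond to N1 and bearing a cyano group. The second reactant, `C/[CH:4]=[CH:3]/C=O`, is an alkene with two different ends: C4 carries a methyl group, C3 carries the aldehyde group. The product, `C[N:1]1[CH2:5][C@H:3](C=O)[C@@H:4](C)[C@H:8]1C#N`, is a five-membered ring made of one nitrogen and four carbons, with no formal charges left.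

Comparing the two sides gives the bond changes. C8-C4 forms, which joins the cyano-bearing carbon to the methyl-bearing carbon. C5-C3 forms, which joins the methylene carbon to the carbon next to the aldehyde. C4-C3 and N1-C8 each drop to a single bond in the ring. The transition state has the exo shape, with the enal s-cis.

Three things are open. Which of the two new bonds changes first along the path? Where on the path is the top? How high is it?

Two conventions are needed for what comes next. For the bonds, by bond order is meant the Wiberg bond order in the IAO basis, by charge the IAO charge. For the energies, energies are given in electronic energy at B3LYP-D3(BJ)/def2-SVP in the gas phase, unless something else is named, and a barrier is counted from the complex of the two partners.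

Now walk the path. On the way up, the things to look at are the two carbon-carbon distances between the partners and the bond order that each contact already has. In the calculation, 25% into the stretch of the path in which the bonds change, the electronic energy at B3LYP-D3(BJ)/def2-SVP in the gas phase stands at 3.1 kcal/mol above the complex of the two partners; C8-C4 is 2.39 Å long (bond order 0.22), C5-C3 is 2.72 Å long (0.13).

Where is the top? The computed path shows that the transition state comes at 35% of the stretch of the path in which the bonds change. Its height comes out as a 3.6 kcal/mol barrier in electronic energy above the complex of the two partners at B3LYP-D3(BJ)/def2-SVP in the gas phase. A single-point energy on the same geometry yields a 4.1 kcal/mol barrier in electronic energy above the complex of the two partners at ωB97M-V/def2-TZVP//B3LYP-D3(BJ)/def2-SVP in the gas phase.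

Beyond the top, the same two contacts are worth reading again close to the product end, where the ring is being closed at both of its new seams. There, 97% into the stretch of the path in which the bonds change, the electronic energy at B3LYP-D3(BJ)/def2-SVP in the gas phase stands at 28.1 kcal/mol below the complex of the two partners; C8-C4 is 1.59 Å long (bond order 0.92), C5-C3 is 1.78 Å long (0.83).

What remains is the sequence of the two new bonds. On this the calculation is plain: along the path C8-C4 changes before C5-C3.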